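The forecaster's first thought, as I retell it: the forecaster saw a four-membered ring that should close across a carbon-carbon double bond held in a three-membered ring. I read the drawing myself. Partner A is `O=[C:7]=[C:1](Cl)Cl`, which bears C1 and C7, and partner B is `[CH:2]1=[CH:3]C1`, which bears C2 and C3. Two new bonds are needed: C7-C3 forms and C1-C2 forms. The product is `O=C1[C@H]2C[C@H]2C1(Cl)Cl`, a four-membered ketone fused to the three-membered ring that is kept.

Now the forecaster's reasoning, step by step. The forecaster reasoned that C7 would be the electrophilic site of the cumulated system. It expected the double bond of the small ring to attack there at the start. The forecaster thought that C1 would close on C2 only after that. It reasoned that the two chlorines should steady negative charge building at C1, so the closure there should wait. From this it expected one short contact and one long contact at the saddle point. On the barrier, the forecaster argued that the small ring would be eager to rehybridise, and that the chlorines would sharpen the electrophile. It therefore guessed an easy climb from the complex. The forecaster judged that much of the change would still lie beyond the saddle point, so it expected an early transition state.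

I commit to that picture and turn to the calculation. Geometry comes up front. The saddle point found by the calculation shows C1-C2 at 2.97 Å and C7-C3 at 1.89 Å at the transition state. I need a convention for what follows: charges are IAO charges and bond orders are Wiberg bond orders in the IAO basis, at B3LYP-D3(BJ)/def2-SVP. With that fixed, the calculation gives C7-C3 with a bond order of 0.44 at the transition state and C1-C2 with a bond order of 0.12. How does the motion at the saddle point divide between the two contacts? In the calculation, of the stretching of the two forming bonds in the imaginary mode, C7-C3 makes up 100%. As for the sequence, along the path C7-C3 changes before C1-C2. On the form of the path, the calculation finds that the path runs in two stages through a single transition state, with no minimum between them. Where does the charge go? By the calculation, partner A has taken up 0.25 e of charge at the transition state.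

Now the energy. One convention, said once: unless something else is named, an energy here is an electronic energy at ωB97M-V/def2-TZVP on geometries from B3LYP-D3(BJ)/def2-SVP in the gas phase, and a barrier is counted from the complex of the two partners. The calculation gives a barrier of 22.2 kcal/mol in electronic energy above the complex of the two partners at ωB97M-V/def2-TZVP//B3LYP-D3(BJ)/def2-SVP in the gas phase. For the whole step it gives a reaction energy of -64.9 kcal/mol in electronic energy between the minima at the two ends of the path at ωB97M-V/def2-TZVP//B3LYP-D3(BJ)/def2-SVP in the gas phase.

What does the climb consist of? In the calculation, the 25.0 kcal/mol of electronic energy to distort partner A, the 7.2 kcal/mol of electronic energy to distort partner B and the electronic interaction energy of -18.7 kcal/mol between them add up to the barrier of 13.5 kcal/mol in electronic energy above the separated molecules at B3LYP-D3(BJ)/def2-SVP in the gas phase.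

Now I go guess by guess. On the contact at C7: the blind forecast of 1.85 Å for C7-C3 at the transition state came out 0.04 Å too short, which counts as a hit. On the contact at C1: the forecast of 2.65 Å for C1-C2 came out 0.32 Å too short. On the place of the saddle point along the path: the blind forecast that the transition state would be early holds: the transition state is early. On the height of the climb: the blind forecast of 10.0 kcal/mol for the barrier in electronic energy above the complex of the two partners at ωB97M-V/def2-TZVP//B3LYP-D3(BJ)/def2-SVP in the gas phase came out 12.2 kcal/mol too low.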